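`COC(=O)C[C:7]1=[C:5](OC)[C@H:9]2CC[C@@H:1]1[C:8]2=[O:2]`

What has to be known before any number can be trusted? Start with the drawing. C8 is a ketone carbon, double-bonded to O2, and it forms a one-carbon bridge between C1 and C9, the two bridgehead carbons of a six-membered ring. C9 is bonded to C5, which carries a methoxy group. C1 is bonded to C7, which carries a methylene group bearing a methyl ester. C5 and C7 share the ring's double bond, and two methylene groups link C1 to C9 through the rest of the ring. The reaction as drawn is `COC(=O)C[C:7]1=[C:5](OC)[C@H:9]2CC[C@@H:1]1[C:8]2=[O:2]>>COC(=O)C[C:7]1=[CH:1]CC[CH:9]=[C:5]1OC.[C-:8]#[O+:2]`. As drawn, from left to right, this step is a cheletropic loss of carbon monoxide from a cyclic ketone to a diene.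

The drawing demands this much: C9-C8 and C1-C8 break, C9-C5 and C7-C1 rise to a double bond, C5-C7 drops to a single bond, C8-O2 rises to a triple bond, and C8 leaves with O2 as carbon monoxide. How high is the saddle point of this step? Which energy is meant by that, and does the figure stay put when the kind of energy or the level is exchanged? Where does the path end?

The level is ωB97M-V/def2-TZVP//B3LYP-D3(BJ)/def2-SVP in the gas phase, the energies are given in electronic energy and a barrier is counted from the reactant at its lowest located minimum, unless something else is named. On that footing, the step faces a barrier that comes to 37.6 kcal/mol above the reactant at its lowest located minimum, in electronic energy at ωB97M-V/def2-TZVP//B3LYP-D3(BJ)/def2-SVP in the gas phase.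

Is a bare electronic energy all that needs to be known? The vibrations come next, and the calculation returns a barrier that comes to 35.7 kcal/mol above the reactant at its lowest located minimum, in electronic energy with zero-point energy at ωB97M-V/def2-TZVP//B3LYP-D3(BJ)/def2-SVP in the gas phase. Then comes the enthalpy of activation, which is the difference in enthalpy between the saddle point and the reactant at constant pressure. This step has a barrier that comes to 35.8 kcal/mol above the reactant at its lowest located minimum, in enthalpy at ωB97M-V/def2-TZVP//B3LYP-D3(BJ)/def2-SVP in the gas phase.

What about free energy? With every mode treated alike, the step shows a barrier that comes to 36.2 kcal/mol above the reactant at its lowest located minimum, in free energy (harmonic, 1 atm) at ωB97M-V/def2-TZVP//B3LYP-D3(BJ)/def2-SVP in the gas phase. How much hangs on the low modes? Handled separately, they give a barrier that comes to 35.8 kcal/mol above the reactant at its lowest located minimum, in free energy (low modes after Grimme, 1 atm) at ωB97M-V/def2-TZVP//B3LYP-D3(BJ)/def2-SVP in the gas phase. The standard state remains to be tested. Its exchange gives a barrier that comes to 36.2 kcal/mol above the reactant at its lowest located minimum, in free energy (harmonic, 1 M) at ωB97M-V/def2-TZVP//B3LYP-D3(BJ)/def2-SVP in the gas phase. The same exchange with the separate handling of low modes gives a barrier that comes to 35.8 kcal/mol above the reactant at its lowest located minimum, in free energy (low modes after Grimme, 1 M) at ωB97M-V/def2-TZVP//B3LYP-D3(BJ)/def2-SVP in the gas phase.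

All of this rests on one level. What happens when that level is replaced? Keeping the structures of the saddle point and of the minima on both sides as B3LYP-D3(BJ)/def2-SVP gave them, the barrier in electronic energy above the reactant at its lowest located minimum in the gas phase is 33.4 kcal/mol at B3LYP-D3(BJ)/def2-SVP, 31.2 kcal/mol at B3LYP-D3(BJ)/def2-TZVP, 35.1 kcal/mol at M06-2X/def2-TZVP, 40.1 kcal/mol at ωB97X-D/def2-TZVP and 37.6 kcal/mol at ωB97M-V/def2-TZVP. Each shift against the geometry's own level also deserves a plain statement. Beginning with the larger basis set, with B3LYP-D3(BJ)/def2-SVP as the reference, B3LYP-D3(BJ)/def2-TZVP//B3LYP-D3(BJ)/def2-SVP gives a barrier, counted from the reactant at its lowest located minimum, that is 2.2 kcal/mol lower, in electronic energy in the gas phase. Turning to another functional, with B3LYP-D3(BJ)/def2-SVP as the reference, M06-2X/def2-TZVP//B3LYP-D3(BJ)/def2-SVP gives a barrier, counted from the reactant at its lowest located minimum, that is 1.7 kcal/mol higher, in electronic energy in the gas phase. For the remaining one, with B3LYP-D3(BJ)/def2-SVP as the reference, ωB97X-D/def2-TZVP//B3LYP-D3(BJ)/def2-SVP gives a barrier, counted from the reactant at its lowest located minimum, that is 6.7 kcal/mol higher, in electronic energy in the gas phase.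

One question is left: where does the step lead? The step has a 4.2 kcal/mol reaction energy between the minima at the two ends of the path, in electronic energy at B3LYP-D3(BJ)/def2-SVP in the gas phase. The path shows a 2.7 kcal/mol reaction energy between the minima at the two ends of the path, in electronic energy at ωB97M-V/def2-TZVP//B3LYP-D3(BJ)/def2-SVP in the gas phase.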